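The bonds of this molecule stay as they are on both sides of the step, and the drawing at the end is the drawing at the start. Your question was this: what does it cost the two rings to pass each other? Here is the molecule: `[F:7][c:10]1cc2n(Cc3ccc(cc3)Cl)c(CC(C(O)=O)(C)C)c(C)c2[cH:9][c:8]1-[c:4]1[c:5]([Cl:1])ccc[cH:3]1`. The moving part is the bond C8-C4, which joins the benzo ring of the indole to the chlorophenyl ring. The step is a rotation about the bond that joins two aromatic rings, through the plane. Around C8-C4, C5 bears a chlorine, C3 bears a hydrogen, C10 bears a fluorine and C9 bears a hydrogen. The neural network potential OrbMol v2 yielded both geometries and energies. Going through the plane brings C10 past C3 and C9 past C5. A second flat form, C10 beside C5, was left out.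

The forecaster read the drawing and reasoned that the halogens lay on opposite sides in this flat form, so fluorine met H3 and chlorine met H9 with no direct halogen contact. The cost, on that view, came from those contacts plus the usual strain of flattening, with chlorine against H9 as the main charge and the compact fluorine against H3 perhaps even slightly attractive. Both rings were pictured splaying in their own plane while C8-C4 stretched a little, which gave back part of the clash. The methyl group on the pyrrole ring was taken to buttress H9 and push it toward the chlorine, adding a little, while the conjugation gained offset only a small part of the cost. The distant acid chain and chlorobenzyl group were set aside as barely relevant in the gas phase. The forecaster therefore placed the barrier above that of a plain singly chlorinated biaryl and pictured the starting form as strongly skewed, short of perpendicular, with a chlorine and a fluorine flanking the bond.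

Here is what came back. The twist about C8-C4 passes from about 60° through 0° at the saddle point to about 60°. The guess of 60° for the twist at the start met the computed value. The torsion C10-C8-C4-C5 measures 180° at the saddle point. At the saddle point, where C10 meets C3, F7···H3 is down to 1.90 Å. Where C9 passes C5, H9···Cl1 closes to 2.22 Å at the transition state. C8-C4 runs from 1.49 Å through 1.51 Å at the saddle to 1.49 Å. At the transition state the angle C10-C8-C4 comes to 124°; it is 120° before the turn and 120° after the turn. The zero is the starting form, with gas-phase electronic energy. To pass each other, the rings must clear an 11.7 kcal/mol barrier. One initial conformer underlies the barrier. The end lies at 0.2 kcal/mol against the start, which counts as level. The potential mimics ωB97M-V with def2-TZVPD. The guess for the barrier, 6.5 kcal/mol, lay 5.2 kcal/mol too low.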